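Question: for the loss of molecular hydrogen from `O=C1C[O:9][CH2:3]1`, how high is the barrier, and how does that number move when the level of theory is changed?

At the saddle point the reacting atoms C3, H3a and H3b form a ring of three atoms. The labelled reaction is `O=C1C[O:9][CH2:3]1>>[H][H].[O-]C1=[C:3]=[O+:9]C1`. In the reactant, C3 is a ring carbon that stands between the carbonyl carbon and the ring oxygen O9, and it carries both H3a and H3b. Both hydrogens leave from this one carbon. C3-H3a breaks, C3-H3b breaks, and H3a-H3b forms, all in the same step. The products are `[H][H]` and `[O-]C1=[C:3]=[O+:9]C1`. In the second product, as drawn, C3 has no hydrogen, O9 carries a formal positive charge and the former carbonyl oxygen a formal negative one. O9-C3, drawn single in the reactant, rises to a double bond, as does the bond from C3 to the former carbonyl carbon, while the carbonyl C=O drops to a single bond.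

Two bonds to hydrogen are given up and one bond between hydrogens is made. What does this cost, and what does the product pair cost against the reactant? To speak of energies a convention is needed: the level is B3LYP-D3(BJ)/def2-SVP in the gas phase and the energies are given in electronic energy, unless something else is named; a barrier is counted from the minimum at the reactant end of the path. The saddle point and the minima on both sides were optimised there, and every other level is a single point on those geometries.

For the geometry's own level the calculation gives an 89.9 kcal/mol barrier in electronic energy above the minimum at the reactant end of the path at B3LYP-D3(BJ)/def2-SVP in the gas phase. Across the whole step it gives a reaction energy in electronic energy between the minima at the two ends of the path at B3LYP-D3(BJ)/def2-SVP in the gas phase that comes to 84.5 kcal/mol.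

What happens with the same basis set when the dispersion term is left away? The calculation gives a 90.4 kcal/mol barrier in electronic energy above the minimum at the reactant end of the path at B3LYP/def2-SVP//B3LYP-D3(BJ)/def2-SVP in the gas phase. As for the shift, set against B3LYP-D3(BJ)/def2-SVP, B3LYP/def2-SVP//B3LYP-D3(BJ)/def2-SVP moves the barrier, counted from the minimum at the reactant end of the path, by 0.5 kcal/mol, which counts as about the same, both in electronic energy in the gas phase. For the step as a whole it gives a reaction energy in electronic energy between the minima at the two ends of the path at B3LYP/def2-SVP//B3LYP-D3(BJ)/def2-SVP in the gas phase that comes to 84.2 kcal/mol.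

Next come the two levels with the other basis set. For the one, the calculation gives a 95.1 kcal/mol barrier in electronic energy above the minimum at the reactant end of the path at M06-2X/def2-TZVP//B3LYP-D3(BJ)/def2-SVP in the gas phase. As for the shift, set against B3LYP-D3(BJ)/def2-SVP, M06-2X/def2-TZVP//B3LYP-D3(BJ)/def2-SVP raises the barrier, counted from the minimum at the reactant end of the path, by 5.2 kcal/mol, both in electronic energy in the gas phase. With it goes a reaction energy in electronic energy between the minima at the two ends of the path at M06-2X/def2-TZVP//B3LYP-D3(BJ)/def2-SVP in the gas phase that comes to 83.5 kcal/mol.

For the other, the calculation gives a 92.7 kcal/mol barrier in electronic energy above the minimum at the reactant end of the path at ωB97M-V/def2-TZVP//B3LYP-D3(BJ)/def2-SVP in the gas phase. With it goes a reaction energy in electronic energy between the minima at the two ends of the path at ωB97M-V/def2-TZVP//B3LYP-D3(BJ)/def2-SVP in the gas phase that comes to 81.4 kcal/mol. As for the shift, set against B3LYP-D3(BJ)/def2-SVP, ωB97M-V/def2-TZVP//B3LYP-D3(BJ)/def2-SVP raises the barrier, counted from the minimum at the reactant end of the path, by 2.7 kcal/mol, both in electronic energy in the gas phase.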